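How high is the barrier of the step `O=[C:7]=[CH2:9].CC=[C:4]=[O:6]>>C/C=[C:4]1/[CH2:9][C:7](=O)[O:6]1`, given that one saddle point can be quoted as several numbers?

Two bonds form, C9-C4 and C7-O6. C9-C7 drops to a single bond, and C4-O6 drops to a single bond. C9 is the methylene end of `[CH2:9]=[C:7]=O`, and C4 is the central carbon of `CC=[C:4]=[O:6]`. C7 is the central carbon of the molecule that carries C9, and O6 is the oxygen on C4. The product `C/C=[C:4]1/[CH2:9][C:7](=O)[O:6]1` has a four-membered ring. C4 keeps a double bond to the carbon that bears the methyl group, and C7 keeps its outer oxygen. As drawn, from left to right, this step is a [2+2] cycloaddition of two ketenes to a 4-alkylidene beta-lactone (the diketene type).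

What is open? How high does the saddle point stand, and how far does that number move with the kind of energy, the level and the medium?

Unless something else is named, an energy here is an electronic energy at ωB97M-V/def2-TZVP on geometries from B3LYP-D3(BJ)/def2-SVP in the gas phase, and a barrier is counted from the separated molecules. The calculation finds a 21.8 kcal/mol barrier in electronic energy above the separated molecules at ωB97M-V/def2-TZVP//B3LYP-D3(BJ)/def2-SVP in the gas phase.

Now the kinds of energy. The zero-point correction brings a 24.2 kcal/mol barrier in electronic energy with zero-point energy above the separated molecules at ωB97M-V/def2-TZVP//B3LYP-D3(BJ)/def2-SVP in the gas phase. The enthalpy of activation is the difference in enthalpy between the transition state and the reactants. For this step that quantity is a 23.0 kcal/mol barrier in enthalpy above the separated molecules at ωB97M-V/def2-TZVP//B3LYP-D3(BJ)/def2-SVP in the gas phase.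

Next comes a 35.6 kcal/mol barrier in free energy (harmonic, 1 atm) above the separated molecules at ωB97M-V/def2-TZVP//B3LYP-D3(BJ)/def2-SVP in the gas phase. What do the low modes do? Handled after Grimme, they give a 35.7 kcal/mol barrier in free energy (low modes after Grimme, 1 atm) above the separated molecules at ωB97M-V/def2-TZVP//B3LYP-D3(BJ)/def2-SVP in the gas phase. And the standard state? The harmonic treatment now stands at a 33.7 kcal/mol barrier in free energy (harmonic, 1 M) above the separated molecules at ωB97M-V/def2-TZVP//B3LYP-D3(BJ)/def2-SVP in the gas phase. With the low modes after Grimme, the step has a 33.8 kcal/mol barrier in free energy (low modes after Grimme, 1 M) above the separated molecules at ωB97M-V/def2-TZVP//B3LYP-D3(BJ)/def2-SVP in the gas phase.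

Now the level, on unchanged structures. Keeping the structures of the saddle point and of the minima on both sides as B3LYP-D3(BJ)/def2-SVP gave them, the barrier in electronic energy above the separated molecules in the gas phase is 20.1 kcal/mol at B3LYP-D3(BJ)/def2-SVP, 18.4 kcal/mol at B3LYP-D3(BJ)/6-31G(d), 21.5 kcal/mol at B3LYP-D3(BJ)/def2-TZVP, 16.9 kcal/mol at PBE0-D3(BJ)/def2-SVP and 21.8 kcal/mol at ωB97M-V/def2-TZVP. How does each compare with the level of the geometry? Going from B3LYP-D3(BJ)/def2-SVP to B3LYP-D3(BJ)/6-31G(d)//B3LYP-D3(BJ)/def2-SVP, in electronic energy in the gas phase, lowers the barrier, counted from the separated molecules, by 1.7 kcal/mol. In the same comparison, going from B3LYP-D3(BJ)/def2-SVP to B3LYP-D3(BJ)/def2-TZVP//B3LYP-D3(BJ)/def2-SVP, in electronic energy in the gas phase, raises the barrier, counted from the separated molecules, by 1.3 kcal/mol. Likewise, going from B3LYP-D3(BJ)/def2-SVP to PBE0-D3(BJ)/def2-SVP//B3LYP-D3(BJ)/def2-SVP, in electronic energy in the gas phase, lowers the barrier, counted from the separated molecules, by 3.2 kcal/mol.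

Last, the medium around the molecules. Going from the gas phase to a conductor-like polarizable continuum model of toluene at B3LYP-D3(BJ)/def2-SVP, in electronic energy, lowers the barrier, counted from the separated molecules, by 3.3 kcal/mol. Beside that, going from the gas phase to the SMD (solvation model based on density) continuum model of toluene at B3LYP-D3(BJ)/def2-SVP, in electronic energy, lowers the barrier, counted from the separated molecules, by 3.4 kcal/mol. For the second medium, going from the gas phase to a conductor-like polarizable continuum model of acetonitrile at B3LYP-D3(BJ)/def2-SVP, in electronic energy, lowers the barrier, counted from the separated molecules, by 6.4 kcal/mol. Alongside it, going from the gas phase to the SMD (solvation model based on density) continuum model of acetonitrile at B3LYP-D3(BJ)/def2-SVP, in electronic energy, lowers the barrier, counted from the separated molecules, by 7.2 kcal/mol.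

Where does the step lead? The path closes with a reaction energy of -26.8 kcal/mol in electronic energy between the minima at the two ends of the path at B3LYP-D3(BJ)/def2-SVP in the gas phase. Beside it stands a reaction energy of -27.3 kcal/mol in electronic energy between the minima at the two ends of the path at ωB97M-V/def2-TZVP//B3LYP-D3(BJ)/def2-SVP in the gas phase.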